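How far has this ring closure come at its saddle point, and what does it cost? The step as drawn: `C/[C:7](C(=O)C(F)(F)F)=[S+:1]\[O-:9].C[C:8]#[C:3]c1ncco1>>C[C@:7]1(C(=O)C(F)(F)F)[S:1][O:9][C:8](C)=[C:3]1c1ncco1`. The step drawn here, read from left to right, is a 1,3-dipolar cycloaddition of a sulfine (a thiocarbonyl oxide) to an alkyne. This sulfine has two forms, and this step starts from the one with the larger group on carbon across from the oxygen; its barrier and reaction energy count from that form alone. Here, partner A is `C/[C:7](=[S+:1]\[O-:9])C(=O)C(F)(F)F`, which bears S1, C7 and O9, and partner B is `C[C:8]#[C:3]c1ncco1`, which bears C3 and C8.

Reading the drawing: C7 carries a methyl group and a carbonyl group bearing a trifluoromethyl group. C7 is double-bonded to S1, which has a positive formal charge and is bonded to O9, which has a negative one. In partner B, C8 carries a methyl group and C3 carries the oxazole ring. Two bonds form, C7-C3 and O9-C8, and these close a five-membered ring of C7, S1, O9, C8 and C3. C7-S1 drops to a single bond. C3-C8, a triple bond in partner B, is a double bond in the product.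

Open questions: which partner gives electrons, are the two new bonds equally far along, and where on the path does the saddle point lie?

Electrons: the frontier orbitals include the HOMO of partner B at -6.4 eV at B3LYP-D3(BJ)/def2-SVP and the LUMO of partner A at -3.8 eV at B3LYP-D3(BJ)/def2-SVP. The gap from the HOMO of partner B to the LUMO of partner A at B3LYP-D3(BJ)/def2-SVP, 2.6 eV, is smaller than the gap from the HOMO of partner A to the LUMO of partner B at B3LYP-D3(BJ)/def2-SVP, 6.6 eV. By bond order is meant the Wiberg bond order in the IAO basis, by charge the IAO charge, at B3LYP-D3(BJ)/def2-SVP. Partner B has given up 0.07 e of charge at the transition state.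

Now the saddle point. The optimised structure has C7-C3 at 2.22 Å and O9-C8 at 2.11 Å at the transition state. Next to these stand a C7-C3 distance of 1.52 Å at the product end of the path and an O9-C8 distance of 1.36 Å.

How far along are the new bonds? The bond order of C7-C3 at the transition state, 0.33, and that of O9-C8, 0.31, are about the same. In terms of progress, the two forming bonds have made 31% of their change in bond order on average at the transition state. The calculation finds a synchronicity of 0.91 at the transition state. The bonds of the starting partners stand at C7-S1 with a bond order of 1.26 at the transition state, C3-C8 with a bond order of 2.28 and S1-O9 with a bond order of 1.17. Along the path the bonds change in one stage, and the saddle point is early.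

Now the cost. Unless something else is named, an energy here is an electronic energy at M06-2X/def2-TZVP on geometries from B3LYP-D3(BJ)/def2-SVP in the gas phase and a barrier is counted from the complex of the two partners. The calculation gives a 30.6 kcal/mol barrier at M06-2X/def2-TZVP//B3LYP-D3(BJ)/def2-SVP in the gas phase, in electronic energy, above the complex of the two partners. Where does the step end? It ends with a -44.3 kcal/mol reaction energy at M06-2X/def2-TZVP//B3LYP-D3(BJ)/def2-SVP in the gas phase, in electronic energy, between the minima at the two ends of the path.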